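`O=c1o[cH:4][c:9](C(F)(F)F)[cH:3][cH:8]1.FC(F)[C:2]#[CH:5]>>O=C1O[C@H:4]2[C:9](C(F)(F)F)=[CH:3][C@@H:8]1[C:2](C(F)F)=[CH:5]2`

`O=c1o[cH:4][c:9](C(F)(F)F)[cH:3][cH:8]1.CC(C)(C)[C:2]#[CH:5]>>CC(C)(C)[C:2]1=[CH:5][C@H:4]2OC(=O)[C@@H:8]1[CH:3]=[C:9]2C(F)(F)F`

One class holds both reactions shown: taken from left to right as drawn, either one is a Diels-Alder reaction of a 2-pyrone with an alkyne.

The same molecule stands on the left-hand side of both reactions: a six-membered ring of five carbons and one oxygen, with a carbonyl group next to the ring oxygen. A trifluoromethyl group stands on C9 of that ring, between C4 and C3; C4 is bonded to the ring oxygen, and C8 to the carbonyl carbon. Beside this molecule stands an alkyne, C2 triple-bonded to C5, with a hydrogen on C5.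

The right-hand side of each reaction holds one molecule, the two left-hand molecules joined. Two bonds form, C8-C2 and C4-C5, and none of the drawn connections between atoms is lost. C2-C5 drops to a double bond. C8-C3 drops to a single bond, C9-C4 drops to a single bond, and C3-C9 rises to a double bond. C4 and C8 are now the bridgeheads of a bridged molecule, linked by three bridges: the ring oxygen with the carbonyl carbon, C9 with C3, and C5 with C2.

The one group changed is the group on C2: the difluoromethyl member has a difluoromethyl group there, the tert-butyl member a tert-butyl group. On either side this group stands directly on C2, an atom whose bonds change. On the right-hand side, C2 is bonded to C8 and double-bonded to C5.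

Which member has the lower, that is the more negative, reaction energy is said only for differences above 1.0 kcal/mol; at neither level is a structure relaxed again: reactants and products stand as optimised at B3LYP-D3(BJ)/def2-SVP; one definition serves both members: right-hand side less left-hand side, taken between the separate, relaxed molecules of the two sides; the four reaction energies are electronic energies, computed for the gas phase.

At B3LYP-D3(BJ)/def2-SVP the difluoromethyl member shows a reaction energy of -43.6 kcal/mol, the tert-butyl member one of -39.8 kcal/mol: the difluoromethyl member is lower in reaction energy by 3.8 kcal/mol.

The difluoromethyl member has a reaction energy of -44.9 kcal/mol at ωB97M-V/def2-TZVP, the tert-butyl member one of -41.5 kcal/mol; the difluoromethyl member's reaction energy is the lower of the two, by 3.4 kcal/mol.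

The difference, the tert-butyl member's reaction energy less the difluoromethyl member's, is itself a reaction energy: that of a formal exchange, the tert-butyl member's reaction run forwards and the difluoromethyl member's run backwards.

Putting ωB97M-V/def2-TZVP in place of B3LYP-D3(BJ)/def2-SVP shifts the difluoromethyl member's reaction energy by -1.3 kcal/mol and the tert-butyl member's by -1.7 kcal/mol; that takes the difference from +3.8 kcal/mol to +3.4 kcal/mol: a change of 0.4 kcal/mol.

Within the class (550 counted pairs from 320 reactions), signs aside, the median is 2.0 kcal/mol for a reaction energy's shift and 0.4 kcal/mol for a difference's change, and 0.9 kcal/mol bounds the change in eight pairs out of ten; a lower member can be named at B3LYP-D3(BJ)/def2-SVP in 430 pairs: at ωB97M-V/def2-TZVP the same member is lower in 405, the other in none, and the call is too close in 25; this pair was itself counted for the class.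

Looking ahead to the next pair of this class, the difference at ωB97M-V/def2-TZVP can be put equal to the one at B3LYP-D3(BJ)/def2-SVP, a rule that is off by 0.9 kcal/mol or less eight times out of ten; the ranking is kept in 405 of 430 ranked pairs; one reaction energy alone shifts by 2.0 kcal/mol in the median, at least double the 0.4 kcal/mol of a difference; the 0.9 kcal/mol reflects how the differences scatter, not how accurate either level is.

Carried over unchanged, this pair's difference would be off by 0.4 kcal/mol, within the 0.9 kcal/mol allowed; the difluoromethyl member stays the lower member, at B3LYP-D3(BJ)/def2-SVP and at ωB97M-V/def2-TZVP.

How often such an estimate holds was counted on some computed cases of the class; for further cases it may hold less often.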